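`CC[c:2]1[n:1][n:11][cH:8][n:9][n:10]1.C[C:3]#[CH:4]`

The bonds C2-C4 and C8-C3 have to be made, and none has to be broken outright, in `CC[c:2]1[n:1][n:11][cH:8][n:9][n:10]1.C[C:3]#[CH:4]>>CC[C@:2]12[N:1]=[N:11][C@H:8]([N:9]=[N:10]1)[C:3](C)=[CH:4]2`.

As drawn, from left to right, this step is a Diels-Alder reaction of an azine with an alkyne.

What are the two molecules? The first, `CC[c:2]1[n:1][n:11][cH:8][n:9][n:10]1`, is a ring of six atoms, four nitrogens and two carbons, running C2, N1, N11, C8, N9, N10 and back to C2. The second, `[CH:4]#[C:3]C`, is propyne, with its triple bond between C3 and C4.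

What sits at the reacting atoms? C2 bears an ethyl group and C8 a hydrogen. C3 bears a methyl group and C4 a hydrogen. The new bonds join the ethyl-bearing ring carbon to the hydrogen-bearing alkyne carbon, and the other ring carbon to the methyl-bearing alkyne carbon.

What becomes of the remaining bonds? C4-C3 drops to a double bond. C2-N1, C2-N10, N11-C8 and N9-C8 each drop to a single bond. N1-N11 and N10-N9 each rise to a double bond.

What is new in the product? In `CC[C@:2]12[CH:4]=[C:3](C)[C@H:8]([N:11]=[N:1]1)[N:9]=[N:10]2`, C2 and C8 are bridgeheads joined by three bridges of two atoms each.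

Gas phase, electronic energies, barriers from the separated molecules; the geometries come from B3LYP-D3(BJ)/def2-SVP. Between B3LYP-D3(BJ)/def2-SVP and B3LYP-D3(BJ)/def2-TZVP this step's barrier moves by +3.0 kcal/mol: from 13.6 kcal/mol to 16.6 kcal/mol. Among the 182 steps of its class computed alike the median move is +3.0 kcal/mol; between +2.5 kcal/mol and +4.0 kcal/mol lie eight of ten: this step lies inside that span. A next step of this class computed alike: its barrier at B3LYP-D3(BJ)/def2-SVP plus the class's median, give or take 1.0 kcal/mol, is what to expect at B3LYP-D3(BJ)/def2-TZVP: it held in eight of ten or more of these steps. If nothing is added, this step's barrier at B3LYP-D3(BJ)/def2-SVP is 3.0 kcal/mol off the one at B3LYP-D3(BJ)/def2-TZVP; the sum comes to 16.6 kcal/mol with the median, 0.0 kcal/mol away: within the allowance. The 182 steps counted include this step.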